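`O=[C:7]=[CH:9]Br.CC(C)(C)[CH:5]=[O:4]`

Start with the drawing. In the aldehyde, C5 carries a tert-butyl group and a hydrogen, and O4 is its carbonyl oxygen. In the other molecule, `O=[C:7]=[CH:9]Br`, C7 is bonded to an oxygen and to C9, and C9 carries a bromine and a hydrogen. The bromine therefore sits directly on one of the reacting carbons, and the tert-butyl group on another. The product, `CC(C)(C)[C@H:5]1[O:4][C:7](=O)[C@H:9]1Br`, is a four-membered ring with one oxygen in it. To build it, C9-C5 forms and C7-O4 forms in this step, while C9-C7 drops to a single bond and C5-O4 drops to a single bond.

How high is the saddle point on the way from the two separated molecules to this ring? And is that height a single number, once the kind of energy, the level and the medium are allowed to vary?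

Unless something else is named, an energy here is an electronic energy at ωB97M-V/def2-TZVP on geometries from B3LYP-D3(BJ)/def2-SVP in the gas phase, and a barrier is counted from the separated molecules. On that footing the calculation gives a 25.4 kcal/mol barrier in electronic energy above the separated molecules at ωB97M-V/def2-TZVP//B3LYP-D3(BJ)/def2-SVP in the gas phase. The next kind of energy gives the same saddle point a 27.5 kcal/mol barrier in electronic energy with zero-point energy above the separated molecules at ωB97M-V/def2-TZVP//B3LYP-D3(BJ)/def2-SVP in the gas phase. Enthalpy comes after that, with a 26.6 kcal/mol barrier in enthalpy above the separated molecules at ωB97M-V/def2-TZVP//B3LYP-D3(BJ)/def2-SVP in the gas phase. Free energy is the next line, and here the step has a 41.0 kcal/mol barrier in free energy (harmonic, 1 atm) above the separated molecules at ωB97M-V/def2-TZVP//B3LYP-D3(BJ)/def2-SVP in the gas phase. Seen from the level that supplied the geometries, going from electronic energy to free energy (harmonic, 1 atm) at B3LYP-D3(BJ)/def2-SVP in the gas phase raises the barrier, counted from the separated molecules, by 15.6 kcal/mol. A different treatment of the low modes leaves the step with a 41.2 kcal/mol barrier in free energy (low modes after Grimme, 1 atm) above the separated molecules at ωB97M-V/def2-TZVP//B3LYP-D3(BJ)/def2-SVP in the gas phase.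

The standard state is the reference at which every species is counted: a fixed pressure for a gas, a fixed concentration for something dissolved. Counted at the other standard state, the harmonic treatment gives a 39.1 kcal/mol barrier in free energy (harmonic, 1 M) above the separated molecules at ωB97M-V/def2-TZVP//B3LYP-D3(BJ)/def2-SVP in the gas phase, and the other treatment gives a 39.3 kcal/mol barrier in free energy (low modes after Grimme, 1 M) above the separated molecules at ωB97M-V/def2-TZVP//B3LYP-D3(BJ)/def2-SVP in the gas phase.

The structures can stay as they are while only the method for the energy is swapped. What does that do? Keeping the structures of the saddle point and of the minima on both sides as B3LYP-D3(BJ)/def2-SVP gave them, the barrier in electronic energy above the separated molecules in the gas phase is 20.6 kcal/mol at B3LYP-D3(BJ)/def2-SVP, 23.0 kcal/mol at M06-2X/6-31G(d), 20.2 kcal/mol at PBE0-D3(BJ)/def2-TZVP and 25.4 kcal/mol at ωB97M-V/def2-TZVP. Measured against the geometry's own level, in electronic energy in the gas phase, the change from B3LYP-D3(BJ)/def2-SVP to M06-2X/6-31G(d)//B3LYP-D3(BJ)/def2-SVP raises the barrier, counted from the separated molecules, by 2.4 kcal/mol. Likewise, in electronic energy in the gas phase, the change from B3LYP-D3(BJ)/def2-SVP to PBE0-D3(BJ)/def2-TZVP//B3LYP-D3(BJ)/def2-SVP moves the barrier, counted from the separated molecules, by 0.4 kcal/mol, which counts as about the same.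

Last comes the surrounding medium: what does a continuum do to the barrier? Going from the gas phase to a conductor-like polarizable continuum model of acetonitrile at B3LYP-D3(BJ)/def2-SVP, in electronic energy, moves the barrier, counted from the separated molecules, by 0.5 kcal/mol, which counts as about the same. Going from the gas phase to a conductor-like polarizable continuum model of toluene at B3LYP-D3(BJ)/def2-SVP, in electronic energy, moves the barrier, counted from the separated molecules, by 0.2 kcal/mol, which counts as about the same, and going from the gas phase to the SMD (solvation model based on density) continuum model of toluene at B3LYP-D3(BJ)/def2-SVP, in electronic energy, moves the barrier, counted from the separated molecules, by 0.0 kcal/mol, which counts as about the same.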